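The step `C[C:4]([S:8][CH2:1][CH:5]=[CH2:6])=[CH2:9]>>C[C:4](=[S:8])[CH2:9][CH2:6][CH:5]=[CH2:1]` starts from a sulfide whose sulfur, S8, joins two unsaturated carbon groups. On one side stands an allyl group: the methylene carbon C1 is bonded to S8 and to C5, and C5 carries a double bond to the terminal methylene C6. On the other side stands an isopropenyl group: C4 is bonded to S8, bears a methyl group and carries a double bond to the terminal methylene C9. Read from C9 through C4, S8, C1 and C5 to C6, the reactant is thus a chain of six atoms with a double bond at either end and the single bond S8-C1 in the middle. The methyl group on C4 stands outside this chain.

The product side shows what has to happen. C9 and C6 are bonded to each other there, so C9-C6 forms. S8 is bonded to two carbons in the reactant and to C4 alone in the product, so S8-C1 breaks. Sulfur ends up doubly bonded to C4, which makes the product a thioketone. C4 keeps its methyl group and stays bonded to C9 and S8 on both sides. The four carbons C9, C6, C5 and C1 form a chain on C4 that ends in a terminal alkene, with C5 doubly bonded to C1. The allyl group is turned end for end: it starts out bonded to sulfur through C1 and ends up bonded to carbon through C6. No hydrogen moves between atoms. At the saddle point the six atoms of the chain form a ring with a chair shape. How high is the barrier to this reorganisation?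

Energies are electronic, at B3LYP-D3(BJ)/def2-SVP; the barrier is counted from the minimum at the reactant end of the path; each number in a solvent rests on single points at the gas-phase geometries and is set against the gas phase; 0.5 kcal/mol or less counts as about the same. For the path through this chair saddle point the calculation finds a barrier of 19.5 kcal/mol in the gas phase. In acetonitrile the conductor-like model lowers the barrier by 0.8 kcal/mol and SMD lowers it by 1.2 kcal/mol. In toluene the conductor-like model lowers the barrier by 0.4 kcal/mol and SMD lowers it by 0.9 kcal/mol: the first counts as about the same as in the gas phase. In the conductor-like model the barrier comes out about the same in acetonitrile and in toluene: 0.4 kcal/mol apart. The charges are IAO charges. The labelled atoms of the drawn reaction are C1, C4, C5, C6, S8 and C9: at them C9-C6 forms, S8-C1 breaks, C4-S8 and C1-C5 rise to double bonds, and C9-C4 and C5-C6 drop to single bonds. The labelled atoms bear 0.20 e less charge, whatever its sign, at the transition state than at the reactant end of the path. In every 100 steps computed alike whose labelled atoms bear over 0.10 e less charge, signs aside, at the transition state, acetonitrile in the conductor-like model lowers the barrier in 31, raises it in 33 and leaves it about the same in 36: this step belongs to the 31 with the lower barrier; in SMD acetonitrile lowers this step's barrier.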